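Let us put the step on the board: `c1(C)c(cccc1)C(N(C[CH:4]=[CH2:1])c1ncc(c[c:5]1)F)=O>>c1(F)c[c:5]2c(N(C(=O)c3ccccc3C)C[C@@H:4]2[CH2:1])nc1`. We begin with the neighbours of the reacting atoms. C5 is the radical carbon of the pyridine ring, and it stands next to the ring carbon that carries the amide nitrogen. On its other side comes an unsubstituted ring carbon, and beyond that the carbon bearing fluorine. The amide nitrogen also bears a carbonyl group, joined to an aryl ring with a methyl group beside the carbonyl, and the allyl group. In that allyl group, C4 is the inner alkene carbon, bonded to the methylene on nitrogen, and C1 is the terminal methylene.

The drawing shows an attack of an aryl radical on an allyl group that closes a five-membered ring. C4-C5 forms, and C1-C4 becomes single. In the product, the unpaired electron stands on C1.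

We look at the alkene, which shows a C1-C4 length of 1.33 Å at the start of the path. How close do C4 and C5 come at the saddle point, and how much has the alkene bond stretched there? The optimised structure has a C4-C5 distance of 2.28 Å at the saddle, beside C1-C4 at 1.35 Å at the saddle. On the far side of the step, with the ring closed, we read C4-C5 measuring 1.51 Å at the product end of the path and C1-C4 measuring 1.48 Å in the path's last minimum.

Now we turn to the energies. For these, values are gas-phase electronic energy, measured from the path's first minimum. The neural network potential OrbMol v2 yielded the energies and structures. How high is the climb? The computation shows a 2.2 kcal/mol barrier. And where does the step finish? The step comes out with a reaction energy of -34.9 kcal/mol, from one end of the path to the other. The path was followed from a single starting conformer. The potential stands in for ωB97M-V/def2-TZVPD.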